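Which groups sit on or next to the reacting atoms of `F[C:10]1=[CH:5][CH2:8][CH:4]=[CH:6][CH2:9]1>>F[c:10]1[cH:5][cH:8][cH:4][cH:6][cH:9]1.[H][H]`? The two ring carbons that give up hydrogen are C8 and C9, and each is a methylene group: C8 carries H8 and a second hydrogen, C9 carries H9 and a second hydrogen. Neither of them bears anything but hydrogen. The one substituent of the molecule, a fluorine atom, stands on C10, and C10 is bonded directly to C9. The other neighbour of C9 is C6, which bears a hydrogen. C8 has C5 and C4 as neighbours, each with one hydrogen, and C5 stands between C8 and the fluorine-bearing carbon.

What are the molecules on the two sides? The reactant `F[C:10]1=[CH:5][CH2:8][CH:4]=[CH:6][CH2:9]1` is a six-membered carbon ring with two double bonds, one between C10 and C5 and one between C4 and C6. The products are fluorobenzene, `Fc1ccccc1`, with the same six ring carbons, and dihydrogen, `[H][H]`.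

The step drawn here, read from left to right, is a loss of dihydrogen from a cyclohexa-1,4-diene to an arene.

Which bonds break and which form? Two bonds break and one forms. H8-C8 breaks and C9-H9 breaks, and the new bond H8-H9 forms between the two departing hydrogens. Two ring atoms lie between C8 and C9 on either way around the ring, C5 and C10 on one way, C4 and C6 on the other.

What happens inside the ring? Four bonds drawn single in the reactant, C8-C5, C8-C4, C10-C9 and C9-C6, gain double-bond character. C5-C10 and C6-C4, drawn double in the reactant, become ring bonds of the arene. All six ring bonds therefore stand among the bonds that change, and each of them remains a bond in the product.

And the fluorine-bearing carbon? C10 keeps its fluorine from one side of the reaction to the other. Both of its ring bonds belong to the change: C10-C9 gains double-bond character, and C5-C10 becomes a ring bond of the arene.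

At B3LYP-D3(BJ)/def2-SVP in the gas phase: electronic energies, counted from the minimum at the reactant end of the path; a bond's progress is the share made of its change in Wiberg bond order between the path's two ends. 50.2 kcal/mol up to the saddle point, -1.3 kcal/mol from end to end of the path. At the saddle point H8-H9 measures 1.04 Å (bond order 0.42), H8-C8 measures 1.50 Å (bond order 0.47) and C9-H9 measures 1.50 Å (bond order 0.46).

On the mean the three forming and breaking bonds have come 47% of their way at the saddle point; the 45 steps of its class computed alike show a median of 47%, eight of ten between 46% and 48%: this step lies at that median. Up to a reaction energy of -3.4 kcal/mol, their median, these steps make up the more downhill half, with saddle points at a median of 46%; the other half at 48%: in this class the bonds have come less far at the saddle points of the more downhill steps; this step is of the less downhill half. Three classes computed alike, in the order of their median reaction energies, each with that median and with the median of how far the bonds have come at its saddle points: a diimide reduction of an alkene, 222 steps: -71.4 kcal/mol, 21%; a Wolff rearrangement, 90 steps: -23.2 kcal/mol, 40%; this step's class, 45 steps: -3.4 kcal/mol, 47%. At the more reliable ωB97M-V/def2-TZVP the median reaction energy for the Wolff rearrangement would be about -33 kcal/mol in place of -23.2 kcal/mol.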